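`CCC[C:5](/[CH:6]=[N:9]/C)=[N+:1]=[N-:2]`

A propyl chain and a diazo group share C5, a lone hydrogen sits on the neighbouring C6, and a methyl group sits on the imine nitrogen N9: `CCC[C:5](/[CH:6]=[N:9]/C)=[N+:1]=[N-:2]>>CCC[c:5]1[cH:6][n:9](C)[n:2][n:1]1`. As drawn, from left to right, this step is a ring closure of an alpha-diazoimine to a 1,2,3-triazole. The reactant is an open chain. In its diazo group N1 is bonded to C5 and bears the formal plus charge, while the terminal N2 bears the formal minus charge. C6 is the imine carbon, double-bonded to N9. The product is a five-membered ring, read round as C5, C6, N9, N2, N1, with no formal charges. One new bond closes it: N9-N2 forms, joining the imine nitrogen to the terminal diazo nitrogen. Written with localised bonds, N9-C6 and C5-N1 each drop to a single bond and C6-C5 rises to a double bond. Nothing was optimised in a solvent model: the gas-phase geometries are kept, and the energy in such a model is computed on them as they are; a barrier is counted from the reactant at its lowest located minimum; one level serves throughout, B3LYP-D3(BJ)/def2-SVP, and the energies are electronic. In a conductor-like polarizable continuum model of acetonitrile this step's barrier is 10.1 kcal/mol; in the SMD (solvation model based on density) continuum model of acetonitrile it is 9.5 kcal/mol, a shift of -0.6 kcal/mol with the change of model. In the class as counted, 92 steps, the median of the shifts is -0.6 kcal/mol, and -0.7 kcal/mol to -0.4 kcal/mol is the span of eight in ten; this step belongs to those counted and lies within that span. Should a further step of the class come up, the class's rule gives that step's barrier in the SMD model of acetonitrile as the one in the conductor-like model of acetonitrile less 0.6 kcal/mol, the margin being 0.2 kcal/mol (so far does the span reach from its median); the margin takes up the spread of the shift: how near a continuum model comes to a real solvent is another matter. Put to this step, the rule gives 10.1 kcal/mol less 0.6 kcal/mol, or 9.5 kcal/mol: to the tenth the barrier computed in the SMD model of acetonitrile; with nothing taken off the gap would be 0.6 kcal/mol.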